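Start with the groups as drawn. In the starting silane `C[SiH](C)C/C=C/c1ccccc1`, silicon carries two methyl groups and one hydrogen, and its fourth bond goes to a methylene carbon. With labels the molecule reads `C[SiH:9](C)[CH2:4]/[CH:8]=[CH:7]/c1ccccc1`: silicon is Si9 and the methylene carbon is C4. Next along the chain comes C8, a carbon with one hydrogen, and C8 is joined by the double bond, drawn E, to C7. C7 carries one hydrogen and the phenyl group. So the reacting atoms make a chain of three carbons, with the silicon group at one end and the phenyl group at the other.

The whole change reads `C[SiH:9](C)[CH2:4]/[CH:8]=[CH:7]/c1ccccc1>>C[SiH:9](C)[C@@H:7](c1ccccc1)[CH:8]=[CH2:4]`. The silicon group moves from one end of the chain to the other: the new bond Si9-C7 forms and Si9-C4 breaks in the same step, while C4-C8 rises to a double bond and C8-C7 drops to a single bond. Nothing enters and nothing leaves, so the product `C=C[C@H](c1ccccc1)[SiH](C)C` is an isomer of the starting silane.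

Now see where each group has ended up. C7 holds four different groups in the product: the dimethylsilyl group, the phenyl group, a hydrogen and a vinyl group made up of C8 and C4. C4, the carbon that carried silicon in the starting silane, is now the methylene end of that vinyl group and still has its two hydrogens. C8 stays in the middle of the chain with its one hydrogen. The two methyl groups and the hydrogen stay on Si9 and travel with it. The phenyl group never changes carbon, and it now shares C7 with silicon. C7 is a stereocentre in the product, and the drawing gives it one definite configuration.

A card of this reaction's class is counted over 33 reactions that we have computed ourselves, each with a path that joins its two ends; each is, as drawn, a 1,3-silyl shift of an allylsilane; all of them start from an (E)- or (Z)-3-substituted allylsilane with three hydrogens on silicon, an (E)-3-substituted allyldimethylsilane, or an (E)-crotylsilane with two hydrogens and an aryl or tert-butyl group on silicon; this reaction, of which the same holds, is not among them. At ωB97M-V/def2-TZVP//B3LYP-D3(BJ)/def2-SVP in the gas phase, all energies are electronic; a barrier counts from the minimum at the reactant end of the path. The card's median barrier, 47.1 kcal/mol, serves as the estimate for this reaction; eight of ten of the card's barriers lie between 45.4 kcal/mol and 49.9 kcal/mol. Tried on its own members, each left out in turn, the median of the others misses the calculated barrier by 1.8 kcal/mol on the mean; 76% of these estimates lie within two kcal/mol. This reaction's calculated barrier is 47.7 kcal/mol. That lies inside the span of the card's middle eight tenths. The estimate came out 0.6 kcal/mol too low, a miss smaller than the card's mean error of 1.8 kcal/mol. At the saddle point, for Si9-C7 the card's middle eight tenths run from 2.29 Å to 2.40 Å; the median of all, 2.36 Å, is the estimate; the calculated length, 2.40 Å, lies 0.04 Å from it; for Si9-C4 the card's middle eight tenths run from 2.33 Å to 2.49 Å; the median of all, 2.37 Å, is the estimate; the calculated length, 2.46 Å, lies 0.09 Å from it. Judged by how far the bond changes have come, the transition state is central.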